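`C[C@@H](O)C[NH:1][CH:9]=O`

The reactant is a formamide. N1 carries H1, the formyl carbon C9 and a methylene group, and that methylene group is joined to a carbon bearing a hydroxyl group and a methyl group. C9 carries H9 and a doubly bonded oxygen, so the two hydrogens that leave sit on the neighbouring atoms N1 and C9. The products as drawn are an isocyanate, `C[C@@H](O)C[N:1]=[C:9]=O`, and molecular hydrogen, `[H][H]`. Setting the two sides against each other, N1-H1 breaks and C9-H9 breaks in the same step, H1-H9 forms as the new bond, and N1-C9 gains double-bond character. The hydroxyl group and the stereocentre carry no label of a reacting atom.

At the saddle point of this step the reacting atoms form a ring of four atoms: N1, H1, H9 and C9. The saddle point and the minima on both sides of it were optimised at B3LYP-D3(BJ)/def2-SVP in the gas phase; every other level named here is a single point on those geometries. How high is the barrier of this step at each level, and how far does the number differ when B3LYP/def2-SVP, M06-2X/def2-TZVP and ωB97M-V/def2-TZVP take the place of the geometry's own level? And what reaction energy belongs to each of them?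

The level is B3LYP-D3(BJ)/def2-SVP in the gas phase and the energies are given in electronic energy, unless something else is named; a barrier is counted from the minimum at the reactant end of the path. The dispersion term of the geometry's own level comes in here: at B3LYP-D3(BJ)/def2-SVP, in electronic energy, the D3(BJ) dispersion term moves the barrier, counted from the minimum at the reactant end of the path, by 0.3 kcal/mol, which counts as about the same. The next single point carries another name for both functional and basis set: going from B3LYP-D3(BJ)/def2-SVP to M06-2X/def2-TZVP//B3LYP-D3(BJ)/def2-SVP, in electronic energy in the gas phase, raises the barrier, counted from the minimum at the reactant end of the path, by 2.6 kcal/mol. For the remaining single point, going from B3LYP-D3(BJ)/def2-SVP to ωB97M-V/def2-TZVP//B3LYP-D3(BJ)/def2-SVP, in electronic energy in the gas phase, raises the barrier, counted from the minimum at the reactant end of the path, by 1.8 kcal/mol.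

Now the barriers themselves, in the same order of levels. With the saddle point and the minima on both sides kept as optimised at B3LYP-D3(BJ)/def2-SVP, the barrier in electronic energy above the minimum at the reactant end of the path in the gas phase comes to 84.6 kcal/mol at B3LYP-D3(BJ)/def2-SVP, 84.9 kcal/mol at B3LYP/def2-SVP, 87.2 kcal/mol at M06-2X/def2-TZVP and 86.4 kcal/mol at ωB97M-V/def2-TZVP.

The reaction energies come next, between the same two minima and in the same order of levels. The geometry's own level gives a reaction energy of 27.3 kcal/mol in electronic energy between the minima at the two ends of the path at B3LYP-D3(BJ)/def2-SVP in the gas phase. The first single point on those geometries gives a reaction energy of 26.4 kcal/mol in electronic energy between the minima at the two ends of the path at B3LYP/def2-SVP//B3LYP-D3(BJ)/def2-SVP in the gas phase. The second yields a reaction energy of 25.5 kcal/mol in electronic energy between the minima at the two ends of the path at M06-2X/def2-TZVP//B3LYP-D3(BJ)/def2-SVP in the gas phase. The third yields a reaction energy of 26.9 kcal/mol in electronic energy between the minima at the two ends of the path at ωB97M-V/def2-TZVP//B3LYP-D3(BJ)/def2-SVP in the gas phase.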